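What does the step `[H]/N=[C:3](/[O:1][CH:5]=C)[N:7](N)O>>N=[C:3]=[O:1].C=[CH:5][N:7](N)O` cost, and how does it run? The forecaster pictured a concerted fragmentation on seeing these structures: the vinyl group would migrate from oxygen to nitrogen and the central carbon would leave as a cumulene.

The drawn structures give the frame for that first thought. C3 carries an imine nitrogen, O1 and N7. O1 carries the vinyl group through C5, and N7 carries an amino group and a hydroxyl group. In the step the new bond N7-C5 forms, C5-O1 breaks, N7-C3 breaks and C3-O1 rises to a double bond. C3 and O1 leave with the imine nitrogen as one fragment, and C5 with its methylene end stays on N7 in the other. O1, C3, N7 and C5 are the four atoms of the ring at the transition state.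

The forecaster reasoned that a four-centre cycle of this kind would be poor in orbital support. It also reasoned that C5 would have to lose oxygen, gain nitrogen and shift its own double bond in one motion, but it was mistaken about the double bond, which stays between C5 and the methylene carbon. Both demands, as the forecaster saw them, should cost energy. Against this the forecaster argued that the amino and hydroxyl groups would make N7 a soft nucleophile suited to attack at C5. It expected a further pull from the formation of the linear cumulene and the vinyl product. It thought the lone pair on O1 would help the C5-O1 bond to break by feeding the developing C3-O1 double bond. The forecaster judged the cost of the four-centre arrangement against these aids and fixed a number for the barrier.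

For the geometry, it expected C5-O1 to be well stretched at the top of the path. N7-C3 should be somewhat less elongated, since the forming cumulene would help that cleavage. The forecaster assumed that bond breaking and bond forming would run roughly in step, and that neither end of the path would dominate the geometry. It concluded that the transition state would sit in the middle of the path.

Now to what the calculation delivers. For all the energies below, energies are given in electronic energy at ωB97M-V/def2-TZVP//B3LYP-D3(BJ)/def2-SVP in the gas phase, unless something else is named, and a barrier is counted from the minimum at the reactant end of the path. The height of the step comes first, and the calculation gives a barrier of 50.6 kcal/mol in electronic energy above the minimum at the reactant end of the path at ωB97M-V/def2-TZVP//B3LYP-D3(BJ)/def2-SVP in the gas phase. The blind forecast of 38.0 kcal/mol for the barrier in electronic energy above the minimum at the reactant end of the path at ωB97M-V/def2-TZVP//B3LYP-D3(BJ)/def2-SVP in the gas phase was 12.6 kcal/mol too low. The same path carries a reaction energy of -14.5 kcal/mol in electronic energy between the minima at the two ends of the path at ωB97M-V/def2-TZVP//B3LYP-D3(BJ)/def2-SVP in the gas phase.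

The optimised structure at the top of the climb has a single imaginary frequency of 609i cm-1. Of the stretching of the three forming and breaking bonds in the imaginary mode, C5-O1 makes up 61%.

The next bond to ask about is C5-O1. The calculation has a C5-O1 distance of 1.37 Å at the reactant end of the path and a C5-O1 distance of 1.77 Å at the transition state. The forecast of 1.90 Å for C5-O1 was 0.13 Å too long, which counts as a hit. The second breaking bond is N7-C3. Here the optimised structures have an N7-C3 distance of 1.44 Å at the reactant end of the path and an N7-C3 distance of 1.52 Å at the transition state. The forecast of 1.80 Å for N7-C3 was 0.28 Å too long. The new bond N7-C5 comes in with an N7-C5 distance of 1.76 Å and an N7-C5 distance of 1.41 Å at the product end of the path.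

Bond orders are Wiberg bond orders in the IAO basis and charges are IAO charges, at B3LYP-D3(BJ)/def2-SVP. The ring atoms come next, with O1 with a charge of -0.28 e at the reactant end of the path and O1 with a charge of -0.41 e at the transition state. Beside that atom stands N7 with a charge of -0.02 e at the reactant end of the path and N7 with a charge of 0.17 e at the transition state.

The remaining question is how far each bond has come at the top of the climb. The two bonds at C5 show an N7-C5 bond order of 0.57 and a C5-O1 bond order of 0.51. The two bonds at C3 show an N7-C3 bond order of 0.80 and a C3-O1 bond order of 1.25. N7-C5 has covered 52% of the way to its product bond order, and C5-O1 has covered 50% of the way to its product bond order. N7-C3 has covered 19% of the way to its product bond order. With N7-C3 lagging, bond breaking and bond forming are less in step than the forecaster assumed. On average the three forming and breaking bonds stand at 41% of their change in bond order. The blind forecast that the transition state would be central holds: the saddle point is central.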